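Which bonds have to be made, and which change their order, in `O=[C:6]=[CH:8]Cl.O=[C:1]=[CH:3]Cl>>O=[C:6]1[C@H:8](Cl)[C:1](=O)[C@@H:3]1Cl`?

The step drawn here, read from left to right, is a [2+2] cycloaddition of two ketenes to a cyclobutane-1,3-dione.

What are the two molecules? They are one and the same compound, a ketene with a chlorine on its terminal carbon, and only their labels tell them apart. In one molecule, C6 is the carbonyl carbon: it is double-bonded to its oxygen and to C8, and it carries no other substituent. C8 bears one chlorine and one hydrogen. In the other molecule, C1 is the carbonyl carbon, double-bonded to its oxygen and to C3, and C3 likewise bears one chlorine and one hydrogen.

Which bonds join the two molecules? Two bonds form. C8-C1 forms, linking the chlorine-bearing carbon of one molecule to the carbonyl carbon of the other. C6-C3 forms as well, linking the same two kinds of atom the other way round.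

What becomes of the carbon-carbon double bonds of the reactants? C8-C6 drops to a single bond, and C3-C1 drops to a single bond. Both atoms of each pair stay connected, and no atom leaves. Each carbon-oxygen double bond is drawn on both sides of the arrow.

What is new in the product? The two new bonds close a four-membered ring of carbon atoms, running C6, C8, C1, C3 and back to C6. C6 and C1 are now ketone carbons, opposite each other in the ring. C8 and C3 are now drawn as stereocentres, each with its chlorine and its hydrogen.

Counted from the separated molecules; in this class two molecules meet at the saddle point; all at B3LYP-D3(BJ)/def2-SVP in the gas phase, the geometries and harmonic frequencies too. Added here is the change in zero-point energy, the energy that a molecule's vibrations keep even at absolute zero. This reaction's barrier: 8.1 kcal/mol in electronic energy, 9.1 kcal/mol with zero-point energy; the correction is +1.0 kcal/mol. 99 reactions counted for the class: a median correction of +1.2 kcal/mol, four in five between +0.7 kcal/mol and +1.7 kcal/mol. Adding 1.2 kcal/mol to the electronic barrier of each of these reactions gave the one with zero-point energy to within 0.5 kcal/mol in at least four cases in five: the margin to keep. For this reaction the sum is 9.3 kcal/mol, the computed barrier 9.1 kcal/mol: a gap of 0.2 kcal/mol, inside the margin.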